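I begin where the first thought began, at the drawing: `O=[C:5]1[CH2:4][C:9](c2cccc(Cl)c2)=[C:6](C(F)(F)F)[CH2:2][O:1]1>>O=[C:5]=[O:1].FC(F)(F)[C:6]([C:9](c1cccc(Cl)c1)=[CH2:4])=[CH2:2]`. The forecaster thought of a single cyclic event. The step drawn here, read from left to right, is a retro-hetero-Diels-Alder loss of carbon dioxide from a 3,6-dihydro-2-pyranone to a diene.

I read the ring. It has six atoms: O1, C5, C4, C9, C6 and C2. C5 carries the carbonyl oxygen. C4 and C2 are the two methylene ends. C9 carries the chlorophenyl ring, and C6 carries the trifluoromethyl group. C4-C5 and C2-O1 break. C4-C9 and C6-C2 each rise to a double bond. O1-C5 rises to a double bond. C9-C6 drops to a single bond. Carbon dioxide leaves and the diene stays behind. I commit to that bookkeeping.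

Now the forecast, one item at a time. The forecaster reasoned that two sigma bonds must weaken before anything is paid back. It expected the new pi system and the linear carbon dioxide to recover that cost afterwards. The forecaster concluded that the step would be kinetically demanding and would need considerable heating. The forecaster guessed a figure for the barrier from that cost.

Next, the two breaking bonds. The forecaster reasoned that the aryl group on C9 would stabilise radical or cationic character at the end built from C9 and C4, which is probably mistaken: opening C4-C5 leaves C9 as the middle carbon of an allyl unit, where an aryl group helps little. On that premise, it expected loosening C4-C5 to be cheap. It expected C4-C5 to be the longer of the two at the saddle point. The forecaster argued that the trifluoromethyl group on C6 would disfavour positive character at C2. It expected C2-O1 to stay comparatively tight. It still expected C2-O1 to sit clear of its normal length.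

Then the look of the saddle point. The forecaster pictured a carbon dioxide fragment still bent and a diene not yet planar. It concluded that the transition state would sit midway and be central.

I turn to the calculation now, and I take the height of the climb. I fix the convention: barriers are counted from the reactant at its lowest located minimum; unless something else is named they are given in electronic energy, in the gas phase, at ωB97M-V/def2-TZVP//B3LYP-D3(BJ)/def2-SVP. With the saddle point and the minima on both sides kept as optimised at B3LYP-D3(BJ)/def2-SVP, the barrier in electronic energy above the reactant at its lowest located minimum in the gas phase comes to 38.4 kcal/mol at B3LYP-D3(BJ)/def2-SVP, 39.0 kcal/mol at B3LYP/6-31G(d), 45.0 kcal/mol at M06-2X/6-311+G(d,p), 43.9 kcal/mol at PBE0-D3(BJ)/def2-SVP and 44.3 kcal/mol at ωB97M-V/def2-TZVP. The blind forecast of 37.0 kcal/mol for the barrier in electronic energy above the reactant at its lowest located minimum at ωB97M-V/def2-TZVP//B3LYP-D3(BJ)/def2-SVP in the gas phase lies 7.3 kcal/mol under the calculated value.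

I go to the carbon-carbon bond that opens. The optimised structures have C4-C5 measuring 1.52 Å at the reactant end of the path and C4-C5 measuring 1.76 Å at the transition state. The forecast of 2.25 Å for C4-C5 is 0.49 Å longer than the calculated value.

I do the same for the carbon-oxygen bond. The computed geometry has C2-O1 measuring 1.43 Å at the reactant end of the path and C2-O1 measuring 2.19 Å at the transition state. The forecast of 2.05 Å for C2-O1 is 0.14 Å shorter than the calculated value and counts as a hit. The guess that C4-C5 would be the longer breaking bond, with C2-O1 comparatively tight, does not hold.

One question stays: how far along is the saddle point? I define my terms: the charges are IAO charges and the bond orders are of Wiberg's kind, in the IAO basis, at B3LYP-D3(BJ)/def2-SVP. I look at the breaking pair: the bond order of C4-C5 at the transition state, 0.61, is larger than that of C2-O1, 0.27. Around the ring stand C4-C9 with a bond order of 1.27 at the transition state, C6-C2 with a bond order of 1.51 and O1-C5 with a bond order of 1.52. The old ring double bond has C9-C6 with a bond order of 1.30. Now I count progress. C4-C5 stands at 36% of its change in bond order. C2-O1 stands at 71% of its change in bond order. The two breaking bonds have made 54% of their change in bond order on average. The blind forecast that the transition state would be central holds: the saddle point is central.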